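Straight from the drawing, `C[N-:7][N+:1]#[C:6]c1ccccc1.COC[C:5]#[CH:8]>>COC[c:5]1[c:6](-c2ccccc2)[n:1][n:7](C)[cH:8]1`: the carbon end of the three-atom chain, C6, carries a phenyl ring, and the nitrogen end, N7, carries a methyl group and the formal negative charge. N1 stands between them, with the formal positive charge and a triple bond to C6. This partner is a nitrile imine. The other partner is a terminal alkyne, methyl propargyl ether: C8 is the end carbon and bears a hydrogen, while C5 bears a methoxymethyl group, a methylene carrying a methoxy group. The two ends of the alkyne differ, and the drawing pairs them with the ends of the chain one way. C6-C5 forms between the phenyl-bearing carbon and the substituted alkyne carbon, and N7-C8 forms between the methylated nitrogen and the terminal alkyne carbon. No atom leaves either partner, and no pair of bonded atoms comes apart. C6-N1 and C5-C8, each triple in the partners, are ring bonds in the product. What is new in the product is one ring of five atoms, closed by the two new bonds, with both nitrogens side by side in it and neither carrying a formal charge. Of this reaction's class 31 reactions are computed by us and summarised on a card (the numbers of one class's reactions, counted together); each is, as drawn, a 1,3-dipolar cycloaddition of a nitrile imine to an alkyne; without exception they pair a nitrile imine with a terminal alkyne; of each the card counts the path that bonds the substituted carbon of the alkyne to the carbon end of the dipole. At ωB97M-V/def2-TZVP//B3LYP-D3(BJ)/def2-SVP in the gas phase, all energies are electronic; a barrier counts from the complex of the two partners. The card's barriers: median 12.0 kcal/mol; eight in ten from 9.3 kcal/mol to 14.0 kcal/mol. As an estimate for a member left out, the median of the others has a mean absolute error of 1.7 kcal/mol; for 65% of the members it lies within two kcal/mol. The estimate for this reaction is 12.0 kcal/mol: the median of the members beside it. This reaction's own calculation finds a barrier of 9.4 kcal/mol. Held against the range that eight in ten of the card's barriers fill, this barrier lies at its lower edge, within 0.1 kcal/mol of that end. At 2.6 kcal/mol too high, the estimate's miss is larger than the card's mean error of 1.7 kcal/mol. At the saddle point, C6-C5: between 2.32 Å and 2.47 Å in eight of ten of the card's reactions, 2.37 Å by the card's estimate, 2.41 Å in the calculation; N7-C8: between 2.27 Å and 2.48 Å in eight of ten of the card's reactions, 2.39 Å by the card's estimate, 2.33 Å in the calculation.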